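I start with what hangs on the reacting atoms in `Fc1ccc([C:3]#[N+:2][CH2-:6])cc1.C[C:7](C(F)(F)F)=[O:8]>>C[C@@:7]1(C(F)(F)F)[C:3](c2ccc(F)cc2)=[N:2][CH2:6][O:8]1`. The step drawn here, read from left to right, is a 1,3-dipolar cycloaddition of a nitrile ylide to a carbonyl group. On the left stand two molecules. One is the nitrile ylide, a chain of the three atoms C3, N2 and C6. C3 carries a phenyl ring with a fluorine para to C3, and it is triple-bonded to N2. N2 has a formal plus charge, and C6, a methylene end, has a formal minus charge. The other molecule is a ketone. Its carbonyl carbon C7 carries a methyl group and a trifluoromethyl group, and it is double-bonded to O8. On the right stands one molecule that holds every atom of both starting molecules. Two new bonds tie the ends of the ylide to the ketone. C3-C7 forms between the carbon with the aryl ring and the carbonyl carbon. C6-O8 forms between the methylene end and the carbonyl oxygen. C7-O8 drops to a single bond. The carbon-nitrogen triple bond of the ylide appears as a carbon-nitrogen double bond in the product, and the two formal charges are gone. The product holds a five-membered ring of three carbons, one nitrogen and one oxygen. C7 now carries four different substituents, and the drawing gives it one fixed configuration. Reaction energies are differences between the separate, relaxed molecules of the two sides; the energies are electronic, in the gas phase; the two levels differ in how the energy is computed, not in the structures: the geometries are those of B3LYP-D3(BJ)/def2-SVP. At B3LYP-D3(BJ)/def2-SVP this step's reaction energy is -59.2 kcal/mol; at B3LYP-D3(BJ)/def2-TZVP it is -52.1 kcal/mol; that is a shift of +7.1 kcal/mol. Within the class, over 51 counted steps, the median shift is +4.8 kcal/mol, with eight of ten between +3.8 kcal/mol and +7.0 kcal/mol; this step is among those counted and lies over that span. On a further step of the class, the class's rule gives that step's reaction energy at B3LYP-D3(BJ)/def2-TZVP as the one at B3LYP-D3(BJ)/def2-SVP plus 4.8 kcal/mol, allowing 2.2 kcal/mol, as far as that span reaches from the median; what the margin covers is the shift's spread among the counted steps, not the error of either level. On this step: -59.2 kcal/mol plus 4.8 kcal/mol gives -54.4 kcal/mol, where B3LYP-D3(BJ)/def2-TZVP gives -52.1 kcal/mol, 2.3 kcal/mol away, outside the margin. B3LYP-D3(BJ)/def2-TZVP puts this step's reaction energy too high: on the same geometries ωB97M-V/def2-TZVP gives -63.7 kcal/mol.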